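`CC(=O)[C:3]1=[C:9](Cl)[C:7](=[O:10])[C:1](=[O:2])[O:6]1`

An acetyl group sits on C3 and a chlorine atom sits on C9 in this reaction: `CC(=O)[C:3]1=[C:9](Cl)[C:7](=[O:10])[C:1](=[O:2])[O:6]1>>CC(=O)[C:3]([C:9](Cl)=[C:7]=[O:10])=[O:6].[C-:1]#[O+:2]`. C3 and C9 are the two ends of the ring's carbon-carbon double bond. C3 also carries the ring oxygen O6, whose other neighbour is C1. C1 and C7 stand side by side as carbonyl carbons, C1 with O2 and C7 with O10, and C7 is joined to C9. The reactant is a five-membered ring with one oxygen in it and two adjacent carbonyl groups. Opposite it stand an open chain and carbon monoxide.

Compare the two sides atom by atom. The small product holds C1 and O2 and nothing else. To get out of the ring, C1 has to part from both of its ring neighbours: O6-C1 breaks, and C1-C7 breaks. So the ring is cut at two places in one step, and no new bond forms between atoms that were apart. C1-O2 ends as the triple bond of carbon monoxide.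

Now walk along what remains. O6 is left with C3 alone. O6-C3 rises to a double bond. C3 is now a ketone carbon beside the acetyl carbonyl. C9-C3 drops to a single bond, and C7-C9 rises to a double bond. C7 still carries O10, and it now has a double bond on each side: this end of the chain is a ketene, with the chlorine on C9. The acetyl group and the chlorine atom stay where they are. The open chain holds three oxygens: the acetyl oxygen, O6 and O10. How high is the climb for this whole change?

Energies are electronic, at B3LYP-D3(BJ)/def2-SVP; the barrier is counted from the minimum at the reactant end of the path; each number in a solvent rests on single points at the gas-phase geometries and is set against the gas phase; 0.5 kcal/mol or less counts as about the same. The calculation finds a barrier of 31.5 kcal/mol in the gas phase for this loss of carbon monoxide. In the conductor-like model acetonitrile raises the barrier by 2.2 kcal/mol and toluene raises it by 1.2 kcal/mol. In SMD acetonitrile raises the barrier by 3.5 kcal/mol and toluene raises it by 2.1 kcal/mol. For acetonitrile SMD leaves the barrier 1.3 kcal/mol above the conductor-like model's, the larger of the two gaps between the models. By charge is meant the IAO charge. The labelled atoms are the ring atoms C1, C3, C7, C9 and O6 and the carbonyl oxygens O2 and O10; O6-C1 and C1-C7 break, O6-C3 and C7-C9 rise to a double bond, C9-C3 drops to a single bond, and C1-O2 ends as the triple bond of carbon monoxide. At the transition state the labelled atoms bear about as much charge, signs aside, as at the reactant end of the path. Of every 100 steps computed alike whose labelled atoms bear about as much charge, signs aside, at the transition state, acetonitrile in the conductor-like model lowers the barrier in 51, leaves it about the same in 33 and raises it in 16: this step is one of the 16 with the higher barrier; in SMD acetonitrile raises this step's barrier.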